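In the reaction `c1c(ccc(NC(NC(N(c2[c:2]cc(C)s2)C[CH:4]=[CH2:3])=O)=S)c1)S(N)(=O)=O>>c1(ccc(cc1)S(=O)(N)=O)NC(=S)NC(=O)N1C[C@@H:4]([CH2:3])[c:2]2c1sc(c2)C`, C2 is the thiophene carbon that carries the radical. One of its ring neighbours is a carbon with a hydrogen, beyond which lies the carbon with the methyl group; the other is the ring carbon bonded to sulfur and to the chain nitrogen. That nitrogen bears two substituents: the allyl group and a carbonyl group, which leads on through a thiocarbonyl group to an aryl ring with a sulfonamide group. In the allyl group, C4 is the inner alkene carbon, attached to the methylene on nitrogen, and C3 is the terminal carbon. Comparing the two sides, C4-C2 forms and C3-C4 becomes a single bond, and the product bears its radical on C3. The reaction is a five-membered ring closure by an aryl radical onto an allyl group. Two questions of geometry arise. How far apart are C4 and C2 at the saddle point, and how does C3-C4 there compare with the same bond on either side? The optimised structures have C4-C2 at 2.25 Å in the transition state, against C4-C2 measuring 1.52 Å at the product end. The second bond appears with C3-C4 measuring 1.32 Å at the path's reactant end, C3-C4 measuring 1.35 Å at the saddle and C3-C4 measuring 1.49 Å at the path's end. Two questions of energy remain: how large is the barrier, and where does the step finish? Here counting starts at the minimum on the reactant side, in gas-phase free energy (Grimme's treatment of low modes, 1 atm and 298 K). Both geometries and energies come from OrbMol v2, a neural network potential. The ring closure carries a barrier of 9.2 kcal/mol. For the step as a whole, the computation yields a reaction energy of -25.6 kcal/mol between the minima at either end. The path began from one initial conformer. The potential approximates ωB97M-V/def2-TZVPD.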